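In the reactant `CC(C)Cc1cc[c:8]([N:1]=[N+:9]=[N-:5])[n:4]c1` the azide group is attached at C8, the pyridine nitrogen N4 stands next to C8 in the ring, and the isobutyl group sits on the ring carbon para to C8. The product `CC(C)Cc1cc[c:8]2[n:1][n:9][n:5][n:4]2c1` carries a five-membered ring fused to the six-membered ring. The step drawn here, read from left to right, is an azide-tetrazole ring closure. N4-N5 is the new bond, and no bond breaks.

The forecaster reasoned that the lone pair of N4 would attack N5 at the end of the azide. It reasoned that the linear azide would have to bend and turn until N5 lay near N4. That bending and the loss of the linear geometry should set the height of the barrier. The weakly donating isobutyl group was thought to help the closure a little. The forecaster judged that the new sigma bond would favour the fused product, and that the loss of the stable azide and nitrogen lone-pair repulsion would offset part of this. The product should therefore lie below the azide in energy.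

Now to the calculation: unless something else is named, an energy here is an electronic energy at ωB97M-V/def2-TZVP on geometries from B3LYP-D3(BJ)/def2-SVP in the gas phase, and a barrier is counted from the reactant at its lowest located minimum. The closure has a barrier of 20.2 kcal/mol in electronic energy above the reactant at its lowest located minimum at ωB97M-V/def2-TZVP//B3LYP-D3(BJ)/def2-SVP in the gas phase. The blind forecast of 21.0 kcal/mol for the barrier in electronic energy above the reactant at its lowest located minimum at ωB97M-V/def2-TZVP//B3LYP-D3(BJ)/def2-SVP in the gas phase was 0.8 kcal/mol too high, which counts as a hit.

Set beside other levels, the barrier in electronic energy above the reactant at its lowest located minimum in the gas phase, always with the saddle point and the minima on both sides as optimised at B3LYP-D3(BJ)/def2-SVP, comes to 20.6 kcal/mol at B3LYP-D3(BJ)/def2-SVP, 17.8 kcal/mol at B3LYP-D3(BJ)/6-31G(d), 20.9 kcal/mol at PBE0-D3(BJ)/def2-SVP, 21.0 kcal/mol at ωB97X-D/6-311+G(d,p) and 20.2 kcal/mol at ωB97M-V/def2-TZVP. Each alternative can be held against the level of the geometries. With the functional kept and the basis set exchanged, in electronic energy in the gas phase, the change from B3LYP-D3(BJ)/def2-SVP to B3LYP-D3(BJ)/6-31G(d)//B3LYP-D3(BJ)/def2-SVP lowers the barrier, counted from the reactant at its lowest located minimum, by 2.8 kcal/mol. With the basis set kept and the functional exchanged, in electronic energy in the gas phase, the change from B3LYP-D3(BJ)/def2-SVP to PBE0-D3(BJ)/def2-SVP//B3LYP-D3(BJ)/def2-SVP moves the barrier, counted from the reactant at its lowest located minimum, by 0.2 kcal/mol, which counts as about the same. With functional and basis set both exchanged, in electronic energy in the gas phase, the change from B3LYP-D3(BJ)/def2-SVP to ωB97X-D/6-311+G(d,p)//B3LYP-D3(BJ)/def2-SVP moves the barrier, counted from the reactant at its lowest located minimum, by 0.4 kcal/mol, which counts as about the same.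

The path ends with a -4.8 kcal/mol reaction energy in electronic energy between the minima at the two ends of the path at ωB97M-V/def2-TZVP//B3LYP-D3(BJ)/def2-SVP in the gas phase. The closure also carries a 1.0 kcal/mol reaction energy in electronic energy between the minima at the two ends of the path at B3LYP-D3(BJ)/def2-SVP in the gas phase. The step has a -5.3 kcal/mol reaction energy in electronic energy between the separate, relaxed molecules of the two sides at ωB97M-V/def2-TZVP//B3LYP-D3(BJ)/def2-SVP in the gas phase. The blind forecast of -5.0 kcal/mol for the reaction energy in electronic energy between the separate, relaxed molecules of the two sides at ωB97M-V/def2-TZVP//B3LYP-D3(BJ)/def2-SVP in the gas phase was 0.3 kcal/mol too high, which counts as a hit.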